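Across `N[C:4](C/[C:5](N)=[C:6](/N)O)=[O:8]>>N[C:4]12C[C:5]1(N)[C:6](N)(O)[O:8]2`, the bonds to make are C4-C5 and C6-O8, and C6-C5 and C4-O8 are the double bonds that have to become single. The steps of one class all share one pattern of changing bonds between the same elements; in this step a carbon-carbon bond forms, a carbon-oxygen bond forms, a carbon-carbon double bond becomes a single bond and a carbon-oxygen double bond becomes a single bond; the members are steps that start from one molecule, taken from a public data set and computed anew. The sorting looks at the changing bonds and at which of them share an atom, at nothing beyond in the molecule; the members hold up to 9 non-hydrogen atoms.

What is the reactant? It is one open molecule with a chain of four carbon atoms. At one end stands C4, the carbon of an amide group, which carries an amino group and the double-bonded O8. A methylene group joins C4 to C5. C5 carries an amino group and is double-bonded to C6, the other end of the chain, which carries an amino group and a hydroxyl group.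

Where do the new bonds run? C4-C5 closes across the methylene group. C6-O8 joins the end of the chain to the amide oxygen. At the saddle point the reacting atoms form a ring of four atoms.

What is new in the product? Two rings share the C4-C5 bond: a three-membered ring of C4, the methylene carbon and C5, and a four-membered ring of C4, C5, C6 and O8. C4 and C5 each bear an amino group where the rings meet, C6 bears an amino group and a hydroxyl group, and O8 is a ring oxygen between C4 and C6.

The two barriers told here count from the minimum at the reactant end of the path; in this class one molecule passes through the saddle point; all at B3LYP-D3(BJ)/def2-SVP in the gas phase, the geometries and harmonic frequencies too. No vibration is ever at rest; what all of them keep at absolute zero is the zero-point energy, and its change enters the barrier. This step's barrier is 60.5 kcal/mol in electronic energy and 59.8 kcal/mol with zero-point energy: a correction of -0.7 kcal/mol. Four in five of 107 counted steps of the class show a correction from -2.5 kcal/mol to -1.0 kcal/mol, median -1.6 kcal/mol; this step's correction lies over that range. For a further step of the class: its electronic barrier less 1.6 kcal/mol, margin 0.9 kcal/mol: enough in at least four of five counted steps. Here: 58.9 kcal/mol with the median correction, 59.8 kcal/mol by the calculation: 0.9 kcal/mol apart, inside the margin; the margin is the longer of that range's two sides from the median, so a step beyond the end nearer the median can still lie inside it.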